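`CCC(=O)[C:1]1=[CH:6][CH:4]=[CH:3][CH2:5][S:8]1`

What can be said before any energy enters? Only what the drawing shows, so start there. A propanoyl group, a ketone carbonyl with an ethyl end, stands on C1, and C1 is bonded to S8 in a ring of six atoms, five carbons and one sulfur. On the other side of S8 sits C5, a methylene with no substituent. The step as drawn is `CCC(=O)[C:1]1=[CH:6][CH:4]=[CH:3][CH2:5][S:8]1>>CCC(=O)[C:1](/[CH:6]=[CH:4]\[CH:3]=[CH2:5])=[S:8]`.

The step drawn here, read from left to right, is a six-electron ring opening of a 2H-thiopyran, in which the bond from sulfur to the saturated ring carbon breaks, to an open-chain thiocarbonyl compound with a cis middle double bond.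

Now the bookkeeping. S8-C5 breaks. S8-C1 rises to a double bond, and so do C5-C3 and C4-C6. C3-C4 drops to a single bond, and C6-C1 drops to a single bond as well. In the product, C1 carries the sulfur and the propanoyl group side by side.

None of that gives a height. How high is the barrier to this opening? How much does that number differ from one level to another? And what lies at the product end?

The saddle point and the minima on both sides were optimised at B3LYP-D3(BJ)/def2-SVP, and each other level named here is a single point on those structures. Energies are given in electronic energy at B3LYP-D3(BJ)/def2-SVP in the gas phase and a barrier is counted from the reactant at its lowest located minimum, unless something else is named.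

The geometry's own level has to answer to begin with: the calculation finds a 26.2 kcal/mol barrier above the reactant at its lowest located minimum, in electronic energy at B3LYP-D3(BJ)/def2-SVP in the gas phase. Is one value enough? Two single points carry the name of the geometry's functional. One of them yields a 26.8 kcal/mol barrier above the reactant at its lowest located minimum, in electronic energy at B3LYP/6-31G(d)//B3LYP-D3(BJ)/def2-SVP in the gas phase. The other yields a 26.0 kcal/mol barrier above the reactant at its lowest located minimum, in electronic energy at B3LYP-D3(BJ)/def2-TZVP//B3LYP-D3(BJ)/def2-SVP in the gas phase. What do the remaining three levels give? The first brings a 30.8 kcal/mol barrier above the reactant at its lowest located minimum, in electronic energy at PBE0-D3(BJ)/def2-SVP//B3LYP-D3(BJ)/def2-SVP in the gas phase. Next stands a 30.9 kcal/mol barrier above the reactant at its lowest located minimum, in electronic energy at ωB97X-D/6-311+G(d,p)//B3LYP-D3(BJ)/def2-SVP in the gas phase. The third brings a 33.2 kcal/mol barrier above the reactant at its lowest located minimum, in electronic energy at ωB97M-V/def2-TZVP//B3LYP-D3(BJ)/def2-SVP in the gas phase.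

What about the product end of the step, taken in the same order? The geometry's own level has a reaction energy that comes to 16.6 kcal/mol between the reactant and the product, each at its lowest located minimum, in electronic energy at B3LYP-D3(BJ)/def2-SVP in the gas phase. Beside it stands a reaction energy that comes to 15.1 kcal/mol between the reactant and the product, each at its lowest located minimum, in electronic energy at B3LYP/6-31G(d)//B3LYP-D3(BJ)/def2-SVP in the gas phase. Then comes a reaction energy that comes to 17.5 kcal/mol between the reactant and the product, each at its lowest located minimum, in electronic energy at B3LYP-D3(BJ)/def2-TZVP//B3LYP-D3(BJ)/def2-SVP in the gas phase. The remaining three bring a reaction energy that comes to 21.9 kcal/mol between the reactant and the product, each at its lowest located minimum, in electronic energy at PBE0-D3(BJ)/def2-SVP//B3LYP-D3(BJ)/def2-SVP in the gas phase, then a reaction energy that comes to 20.6 kcal/mol between the reactant and the product, each at its lowest located minimum, in electronic energy at ωB97X-D/6-311+G(d,p)//B3LYP-D3(BJ)/def2-SVP in the gas phase. The list closes with a reaction energy that comes to 22.8 kcal/mol between the reactant and the product, each at its lowest located minimum, in electronic energy at ωB97M-V/def2-TZVP//B3LYP-D3(BJ)/def2-SVP in the gas phase.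

One question is still open: how large is each gap between a barrier and the one at the geometry's own level? Taking the levels in the same order, from B3LYP-D3(BJ)/def2-SVP to B3LYP/6-31G(d)//B3LYP-D3(BJ)/def2-SVP the barrier, counted from the reactant at its lowest located minimum, moves by 0.6 kcal/mol: the two values count as about the same; both barriers are in electronic energy in the gas phase. For the next single point, from B3LYP-D3(BJ)/def2-SVP to B3LYP-D3(BJ)/def2-TZVP//B3LYP-D3(BJ)/def2-SVP the barrier, counted from the reactant at its lowest located minimum, moves by 0.2 kcal/mol: the two values count as about the same; both barriers are in electronic energy in the gas phase. Among the remaining three, from B3LYP-D3(BJ)/def2-SVP to PBE0-D3(BJ)/def2-SVP//B3LYP-D3(BJ)/def2-SVP the barrier, counted from the reactant at its lowest located minimum, rises by 4.6 kcal/mol; both barriers are in electronic energy in the gas phase. Next, from B3LYP-D3(BJ)/def2-SVP to ωB97X-D/6-311+G(d,p)//B3LYP-D3(BJ)/def2-SVP the barrier, counted from the reactant at its lowest located minimum, rises by 4.7 kcal/mol; both barriers are in electronic energy in the gas phase. And for the third, from B3LYP-D3(BJ)/def2-SVP to ωB97M-V/def2-TZVP//B3LYP-D3(BJ)/def2-SVP the barrier, counted from the reactant at its lowest located minimum, rises by 7.0 kcal/mol; both barriers are in electronic energy in the gas phase.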